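Bonds to make and break in `C[SiH:5](C)[C@@H:4]1[CH:8]=[CH:6][CH:7]=[C:1]1CC#N>>C[SiH:5](C)[C@H:8]1[CH:4]=[C:1](CC#N)[CH:7]=[CH:6]1`: Si5-C8 is the new bond and Si5-C4 is the one lost. The step drawn here, read from left to right, is a [1,5]-sigmatropic shift of a silyl group around a cyclopentadiene ring.

Start with the reactant, `C[SiH:5](C)[C@@H:4]1[CH:8]=[CH:6][CH:7]=[C:1]1CC#N`. It has a five-membered carbon ring, running C4, C8, C6, C7, C1 and back to C4. C4 is the one saturated ring carbon: it bears a hydrogen and the silicon atom Si5, and it is a stereocentre as drawn. Si5 carries two methyl groups and one hydrogen of its own. The two ring double bonds are C8-C6 and C7-C1, joined through the single bond C6-C7. C8, C6 and C7 each bear one hydrogen. C1 bears the side chain, a methylene group ending in a cyano group, and C1 is bonded directly to C4, so the ring carbon with the side chain stands beside the ring carbon with the silicon.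

The silyl group has to reach C8, the other ring neighbour of C4. C4 and C8 are bonded to each other in both drawings, and that link carries no change. The ring double bonds change places as well: C8-C6 drops to a single bond, C7-C1 drops to a single bond, C4-C1 rises to a double bond and C6-C7 rises to a double bond. New in the product, `C[SiH:5](C)[C@@H:8]1[CH:6]=[CH:7][C:1](CC#N)=[CH:4]1`, is a saturated C8 bearing a hydrogen and Si5, with C4 now a double-bond carbon bearing one hydrogen. The side chain stays on C1, and the methyl groups and the cyano group take no part in the bonds that change.

Both barriers are electronic energies in the gas phase, counted from the reactant at its lowest located minimum, on geometries from B3LYP-D3(BJ)/def2-SVP. +0.9 kcal/mol: by so much this step's barrier moves from M06-2X/def2-TZVP, 11.7 kcal/mol, to ωB97M-V/def2-TZVP, 12.6 kcal/mol. Eight of ten of the 212 steps of its class computed alike show a move between +0.7 kcal/mol and +1.1 kcal/mol, with a median of +1.0 kcal/mol: this step lies inside that span. For a next step of this class computed alike: add the class's median to the barrier at M06-2X/def2-TZVP and allow for 0.3 kcal/mol: so near the sum came to the barrier at ωB97M-V/def2-TZVP in eight of ten or more of these steps. Held against this step: the sum, 12.7 kcal/mol, lies 0.1 kcal/mol from the barrier at ωB97M-V/def2-TZVP, 12.6 kcal/mol: inside the allowance.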